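In the bicyclic lactone on the left of `COC(=O)[C@:3]12[C@H](C)[C@@H](Br)[C@H:2]([CH:8]=[CH:1]1)[O:9][C:5]2=O>>COC(=O)[C:3]1=[CH:1][CH:8]=[CH:2][C@H](Br)[C@H]1C.O=[C:5]=[O:9]`, C3 carries the ester group and stands next to the carbon bearing the methyl group, and C2 carries O9 and stands next to the carbon bearing the bromine. C5 is the lactone carbonyl carbon, joined to C3 on one side and to O9 on the other. C1 and C8 are the alkene carbons of the other bridge, with C1 on C3 and C8 on C2. The step drawn here, read from left to right, is a retro-Diels-Alder loss of carbon dioxide from the bicyclic adduct of a 2-pyrone and an alkene. Two bonds break, C3-C5 and C2-O9. That takes C5 and O9, along with the carbonyl oxygen on C5, out of the adduct as `O=[C:5]=[O:9]`. What stays behind is the six-membered ring `COC(=O)[C:3]1=[CH:1][CH:8]=[CH:2][C@H](Br)[C@H]1C`, with the ester group, the methyl group and the bromine all still on it. Reading the drawn bonds around that ring, C3-C1 rises to a double bond, C8-C2 rises to a double bond and C1-C8 drops to a single bond. In the departing carbon dioxide, O9-C5 rises to a double bond. The carbons bearing the methyl group and the bromine have no ring bond that changes in the drawing.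

A chemist planning this step wants to know how high the climb is and how the bond changes sit along it. Some ground rules for the numbers come next. For everything below, barriers are counted from the minimum at the reactant end of the path; unless something else is named they are given in electronic energy, in the gas phase, at B3LYP-D3(BJ)/def2-SVP. Also, the charges are IAO charges and the bond orders are of Wiberg's kind, in the IAO basis. Along the path the bonds change in one stage.

Where does the transition state lie? The transition state lies at 51% of the stretch of the path in which the bonds change. The bonds to read at that point are the two that break, C3-C5 and C2-O9. 51% into the stretch of the path in which the bonds change, the electronic energy at B3LYP-D3(BJ)/def2-SVP in the gas phase stands at 31.2 kcal/mol above the minimum at the reactant end of the path; C3-C5 is 1.89 Å long (bond order 0.50), C2-O9 is 2.07 Å long (0.32).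

How high is the barrier? The calculation gives a 31.2 kcal/mol barrier in electronic energy above the minimum at the reactant end of the path at B3LYP-D3(BJ)/def2-SVP in the gas phase. Beside it stands a 38.3 kcal/mol barrier in electronic energy above the minimum at the reactant end of the path at ωB97M-V/def2-TZVP//B3LYP-D3(BJ)/def2-SVP in the gas phase.

How far have the bond changes come at the transition state? Judged by how far the bond changes have come at the transition state, 55% on average (under 40% early, over 60% late), the transition state is central; the per cent of the stretch says where it lies on the way, which is another measure.

Then the atoms to watch are C5 and O9, the pair that goes off as carbon dioxide, through the same two bonds, C3-C5 and C2-O9. 99% into the stretch of the path in which the bonds change, the electronic energy at B3LYP-D3(BJ)/def2-SVP in the gas phase stands at 9.1 kcal/mol above the minimum at the reactant end of the path; C3-C5 is 2.42 Å long (bond order 0.07), C2-O9 is 2.38 Å long (0.03). The point at 99% of that stretch is not the path's end: its energy stands 27.9 kcal/mol above the minimum at the product end of the path. The step has a reaction energy in electronic energy between the minima at the two ends of the path at B3LYP-D3(BJ)/def2-SVP in the gas phase that comes to -18.8 kcal/mol.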